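How far along its path does the saddle point of this step lie, and does the step go with the others of its class?

Let us start with the drawing, and with what sits on each atom that takes part: `Clc1ccc([C:4]#[N+:3][S-:5])cc1.C[C:1](C)=[CH2:8]>>C[C:1]1(C)[S:5][N:3]=[C:4](c2ccc(Cl)cc2)[CH2:8]1`. The first molecule, `[S-:5][N+:3]#[C:4]c1ccc(Cl)cc1`, has a chain of three atoms, C4, N3 and S5. C4 carries a chlorophenyl group, with the chlorine para to C4 on the phenyl ring. C4 is triple-bonded to N3, and N3 is single-bonded to S5. N3 bears a formal positive charge, and S5, the end of the chain, bears a formal negative charge. The second molecule, `[CH2:8]=[C:1](C)C`, has a double bond between C1 and C8. C1 carries two methyl groups, and C8 is a methylene end with two hydrogens. The two ends of that double bond therefore differ as drawn, and the two ends of the chain differ as well.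

As drawn, from left to right, this step is a 1,3-dipolar cycloaddition of a nitrile sulfide to an alkene.

Now read the product, `C[C:1]1(C)[CH2:8][C:4](c2ccc(Cl)cc2)=[N:3][S:5]1`. It has a five-membered ring of one sulfur, one nitrogen and three carbons. Walk around that ring by the labels: C1, S5, N3, C4, C8 and back to C1. Two bonds form. The new bond C4-C8 joins the carbon with the chlorophenyl group to the methylene end of the alkene. The new bond S5-C1 joins the sulfur to the carbon with the two methyl groups. The C8-C1 bond drops to a single bond. The C4-N3 bond, triple as drawn on the left, is a double bond on the right. N3 stays joined to S5, and the two formal charges are gone from the drawn product. The substituents all stay on their atoms: C1 keeps both methyl groups and now stands next to the sulfur, C4 keeps the chlorophenyl group, and C8 is now a ring methylene between C1 and C4. The two bonds to follow along the path are C4-C8 and S5-C1.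

A bond's progress is the share made of its change in Wiberg bond order from end to end of the path; the energies, electronic, in the gas phase, at B3LYP-D3(BJ)/def2-SVP, count from the complex of the two partners. 13.4 kcal/mol up to the saddle point, -36.8 kcal/mol from end to end of the path. The saddle point in numbers: C4-C8 2.23 Å (bond order 0.29) and S5-C1 2.87 Å (bond order 0.20). On the mean the two forming bonds have come 26% of their way at the saddle point; the 410 steps of its class computed alike show a median of 27%, eight of ten between 22% and 32%: this step lies inside that span. These steps split at their median reaction energy, -33.6 kcal/mol: the more downhill half has its saddle points at a median of 26%, the other half at 29%: in this class the bonds have come less far at the saddle points of the more downhill steps; this step is of the more downhill half. Over 87 classes computed alike the classes' saddle points lie at a median of 27% in the most downhill third of the classes, by their median reaction energies (-107.9 kcal/mol to -31.5 kcal/mol), of 39% in the middle third and of 51% in the third at the uphill end (-9.5 kcal/mol to +39.7 kcal/mol); this step's class, at -33.6 kcal/mol, stands in the first third; for related steps textbooks know this direction, the more downhill the earlier the saddle point, as the Hammond postulate. Within 5 points of the median of this step's class: there lie eight of ten or more of its steps, and so much a next step of the class has to allow for; less far the more downhill that next step is. B3LYP-D3(BJ)/def2-SVP puts this step's reaction energy too high: on the same geometries ωB97M-V/def2-TZVP gives -46.4 kcal/mol. At ωB97M-V/def2-TZVP the median reaction energy for this step's class would be about -44 kcal/mol in place of -33.6 kcal/mol.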